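As drawn in `c1ccc([S:5][O:1][CH2:7][C:9]#[C:2]C2CCC2)cc1>>c1ccc([S@@:5]([C:2](C2CCC2)=[C:9]=[CH2:7])=[O:1])cc1`, S5 carries a phenyl group and is bonded to O1, O1 is bonded to the methylene carbon C7, and C7 is bonded to the alkyne carbon C9. The triple bond joins C9 to C2, and C2 carries a cyclobutyl group. In the drawn product, S5 keeps its phenyl group and O1, now as the sulfoxide oxygen, and S5 is bonded to C2. The cyclobutyl group stays on C2, and C2, C9 and C7 make up the allene, with C7 as its methylene end. As drawn, from left to right, this step is a [2,3]-sigmatropic rearrangement of a propargylic sulfenate to an allenyl sulfoxide.

Read from the drawing, C2-S5 forms and C7-O1 breaks. C9-C7 gains double-bond character, and so does O1-S5, while C2-C9 goes from a triple to a double bond. The atoms S5, O1, C7, C9 and C2 make up the ring of five atoms at the transition state.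

The forecaster pictured one cyclic shift of these five atoms, so it expected a single stage with one transition state and no intermediate. The forecaster expected a sulfenate of this kind to rearrange readily, and it reasoned that the barrier should lie in the range typical of cyclic shifts. The forecaster reasoned that a weak sulfur-oxygen single bond would become a strong sulfur-oxygen double bond, so it expected a strongly exothermic step. It reasoned that such a step should have a transition state resembling the reactant, and it concluded that this transition state would be early. The forecaster argued that the sulfenate oxygen should be a good leaving partner and that C2 should be a poor acceptor until charge began to develop, so it expected C7-O1 to change before C2-S5.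

Energies are given in electronic energy at B3LYP-D3(BJ)/def2-SVP in the gas phase and a barrier is counted from the minimum at the reactant end of the path, unless something else is named. By bond order is meant the Wiberg bond order in the IAO basis, by charge the IAO charge.

Where does the transition state lie? 44% of the stretch of the path in which the bonds change lies before the transition state. The height of this saddle point comes out as a barrier of 25.1 kcal/mol at ωB97M-V/def2-TZVP//B3LYP-D3(BJ)/def2-SVP in the gas phase, in electronic energy, above the minimum at the reactant end of the path. Beside it stands a barrier of 23.9 kcal/mol at B3LYP-D3(BJ)/def2-SVP in the gas phase, in electronic energy, above the minimum at the reactant end of the path. The blind forecast of 18.0 kcal/mol for the barrier in electronic energy above the minimum at the reactant end of the path at B3LYP-D3(BJ)/def2-SVP in the gas phase lies 5.9 kcal/mol under the calculated value. For the character of this saddle point, the blind forecast that the transition state would be early does not hold: judged by how far the bond changes have come at the transition state, 53% on average (under 40% early, over 60% late), the transition state is central; the per cent of the stretch says where it lies on the way, which is another measure.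

C2-S5 and C7-O1 are the bonds to look at along the path. 51% into the stretch of the path in which the bonds change, the electronic energy at B3LYP-D3(BJ)/def2-SVP in the gas phase stands at 23.4 kcal/mol above the minimum at the reactant end of the path; C2-S5 is 2.29 Å long (bond order 0.42), C7-O1 is 2.20 Å long (0.26). On the sequence of the two changes, the blind forecast that C7-O1 would change before C2-S5 along the path has the numbers leaning in its favour: they put C7-O1 ahead in bond order change, though not by enough on every measure for a firm call. How many stages does the path run through? The forecast that the path would run in one stage holds: the path has a single stage.

C2-S5 and C7-O1 are again the bonds to look at. 99% into the stretch of the path in which the bonds change, the electronic energy at B3LYP-D3(BJ)/def2-SVP in the gas phase stands at 13.7 kcal/mol above the minimum at the reactant end of the path; C2-S5 is 1.91 Å long (bond order 0.72), C7-O1 is 2.95 Å long (0.03). The point at 99% of that stretch is not the path's end: its energy stands 2.6 kcal/mol above the minimum at the product end of the path. For the step as a whole, the calculation finds a reaction energy of 11.1 kcal/mol at B3LYP-D3(BJ)/def2-SVP in the gas phase, in electronic energy, between the minima at the two ends of the path. The def2-SVP basis is too small for the bonds of oxidised sulfur. B3LYP-D3(BJ)/def2-SVP puts this step's reaction energy too high: on the same geometries ωB97M-V/def2-TZVP gives +1.7 kcal/mol. By experiment this kind of rearrangement runs downhill, even where a calculation makes it uphill: in solution, propargylic sulfenates as a rule turn wholly into the allenyl sulfoxides.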